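Both reactions start from the same nitrone, `[CH2:1]=[N+:5]([O-:2])CC`, a molecule whose C1 is a bare methylene end and whose N5 carries the ethyl group beside O2. Its partner is a terminal alkyne: `[CH:9]#[C:4]COCC` in the ethoxy member and `[CH:9]#[C:4]CCOC` in the methoxymethyl member. On each alkyne, C9 carries a hydrogen and C4 carries the chain. The ethoxy member is drawn as `CC[N+:5](=[CH2:1])[O-:2].CCOC[C:4]#[CH:9]>>CCOC[C:4]1=[CH:9][CH2:1][N:5](CC)[O:2]1`, and the methoxymethyl member as `CC[N+:5](=[CH2:1])[O-:2].COCC[C:4]#[CH:9]>>CC[N:5]1[CH2:1][CH:9]=[C:4](CCOC)[O:2]1`. In each, C1-C9 forms and O2-C4 forms, closing a five-membered ring.

The one change sits out on the chain, past the carbon attached to C4. That carbon is a methylene in both members. Its neighbour along the chain is the ether oxygen in the ethoxy member, and a second methylene in the methoxymethyl member, with the ether oxygen beyond it.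

The forecaster reasoned that the ether oxygen would pull on the triple bond through the chain. It expected this pull to make the ethoxy alkyne a slightly better acceptor for the nitrone. The extra saturated carbon of the methoxymethyl member should weaken that pull. The forecaster expected the ethoxy member to have the lower barrier, and it guessed a figure for the gap.

Unless the sentence names something else, read every energy as electronic energy at ωB97M-V/def2-TZVP on geometries from B3LYP-D3(BJ)/def2-SVP in the gas phase and every barrier as measured from the separated molecules. The blind forecast that the ethoxy member would have the lower barrier holds: the barrier in electronic energy above the separated molecules at ωB97M-V/def2-TZVP//B3LYP-D3(BJ)/def2-SVP in the gas phase for the ethoxy member, 12.5 kcal/mol, is lower than that for the methoxymethyl member, 14.0 kcal/mol. On the size of the gap, the blind forecast of 1.0 kcal/mol for the gap by which the ethoxy member would lie below the other, both barriers taken in electronic energy above the separated molecules at ωB97M-V/def2-TZVP//B3LYP-D3(BJ)/def2-SVP in the gas phase, came out 0.5 kcal/mol too small, which counts as a hit. The barrier in electronic energy above the separated molecules at ωB97M-V/def2-TZVP//B3LYP-D3(BJ)/def2-SVP in the gas phase of the ethoxy member lies 1.5 kcal/mol below that of the methoxymethyl member.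

Now the transition states. The chain hangs on C4. The bond to ask about next is O2-C4. O2-C4 at the transition state of the methoxymethyl member, 2.21 Å, is longer than that bond at the transition state of the ethoxy member, 2.17 Å. The other new bond is C1-C9, at the terminal carbon of the alkyne. The optimised structures have lengths of 2.13 Å for C1-C9 and 2.17 Å for O2-C4 at the transition state of the ethoxy member and lengths of 2.16 Å for C1-C9 and 2.21 Å for O2-C4 at the transition state of the methoxymethyl member. The bond orders are of Wiberg's kind, in the IAO basis, at B3LYP-D3(BJ)/def2-SVP. With that scale in hand, the two members are about the same in the C1-C9 distance, the share of its change in bond order that C1-C9 has made and the share of its change in bond order that O2-C4 has made, all at the transition state. As for the place of the saddle point along the path, the transition state is early in both members.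

The step ends at the ring products, where the reaction energy in electronic energy between the separate, relaxed molecules of the two sides at ωB97M-V/def2-TZVP//B3LYP-D3(BJ)/def2-SVP in the gas phase for the methoxymethyl member, -50.9 kcal/mol, and that for the ethoxy member, -51.3 kcal/mol, are about the same. One pair of barriers remains to be read. The barrier in electronic energy above the separated molecules at B3LYP-D3(BJ)/def2-SVP in the gas phase for the methoxymethyl member, 8.9 kcal/mol, is higher than that for the ethoxy member, 7.0 kcal/mol.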